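Student: When this azide adds across the alkene, what happens along the path, and how high is the climb?

Start with what the drawings tell you. The azide is `COC[N:6]=[N+:9]=[N-:4]`. Its three nitrogens stand in a row: N6 carries a methoxymethyl group, N9 in the middle bears the formal positive charge, and N4 at the open end bears the formal negative charge. The alkene is `COC[CH:8]=[CH2:5]`. Here C8 carries one hydrogen and a methoxymethyl group, while C5 is a plain methylene end. The product is `COC[N:6]1[N:9]=[N:4][CH2:5][C@H:8]1COC`, a ring of five atoms made of the three nitrogens and the two carbons.

Reading across the arrow, two bonds form: N6-C8 is a new bond, and N4-C5 is a new bond. So the substituted nitrogen joins the substituted carbon, and the two methoxymethyl groups end up on neighbouring ring atoms. The bond C8-C5 drops to a single bond, and so does N6-N9. The formal charges on N9 and N4 are gone in the product.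

That leaves things the drawings do not tell. Does the path pass through an intermediate? Where on the path does the transition state lie? How long are the two new bonds at different places on the way, and what does each place cost in energy?

On the course as a whole, the path runs in one stage, and the reacting atoms form a ring of five atoms at the transition state.

Two conventions are needed now. For bonding, charges are IAO charges and bond orders are Wiberg bond orders in the IAO basis. For energies, unless something else is named, an energy here is an electronic energy at B3LYP-D3(BJ)/def2-SVP in the gas phase, and a barrier is counted from the complex of the two partners.

Now walk the path from the reactant end, and keep your eye on the two gaps, nitrogen to carbon, on either side of the ring. In the calculation, at 27% of the stretch of the path in which the bonds change the electronic energy at B3LYP-D3(BJ)/def2-SVP in the gas phase is 14.8 kcal/mol above the complex of the two partners, with N6-C8 at 2.34 Å (bond order 0.15), N4-C5 at 2.36 Å (0.17).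

Where is the top of the hill? By the computed path, the transition state lies at 45% of the stretch of the path in which the bonds change, and judged by how far the bond changes have come, the transition state is early.

How far along does each new bond reach its midpoint? For one of them, N4-C5 is half changed at 55% of the stretch of the path in which the bonds change; for the other, N6-C8 is half changed at 60% of that stretch.

Next look at the same two distances on the product side of the top. There, at 76% of the stretch of the path in which the bonds change the electronic energy at B3LYP-D3(BJ)/def2-SVP in the gas phase is 4.4 kcal/mol above the complex of the two partners, with N6-C8 at 1.87 Å (bond order 0.69), N4-C5 at 1.77 Å (0.79).

Finally the height you asked about. The path's own summit gives a barrier in electronic energy above the complex of the two partners at B3LYP-D3(BJ)/def2-SVP in the gas phase that comes to 17.3 kcal/mol. On the same geometries, the second method yields a barrier in electronic energy above the complex of the two partners at ωB97M-V/def2-TZVP//B3LYP-D3(BJ)/def2-SVP in the gas phase that comes to 22.2 kcal/mol.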